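How high is the barrier for this ring closure, and is it one number or several?

Read the drawing first: `Br[C:9]#[N+:5][O-:2].CC(=O)O[CH:3]=[C:8](C)C>>CC(=O)O[C@H:3]1[C:9](Br)=[N:5][O:2][C:8]1(C)C`. One partner is a short chain: a bromine on C9, C9 joined by a triple bond to N5, and N5 joined to O2. The drawing gives N5 a formal plus charge and O2 a formal minus charge. N5 has only these two neighbours, C9 and O2, on both sides of the arrow. The other partner has a carbon-carbon double bond, C3-C8, and its two ends differ. C3 carries one hydrogen and the oxygen of an acetate group. C8 carries two methyl groups and no hydrogen. The carbonyl of the acetate group takes no part and is drawn the same on both sides.

Now go to the product. C9 has a new bond to C3, and O2 has a new bond to C8. Two bonds form in this step, and a ring closes that runs from C3 through C9, N5, O2 and C8 back to C3. Every atom of the two partners is still there. The bromine stays on C9, the acetate group on C3 and both methyl groups on C8. The formal charges on N5 and O2 are gone. C3 now has four different neighbours, its hydrogen, its acetate oxygen, C9 and C8, and the product is drawn with a defined configuration there. C8 has two methyl carbons, C3 and O2 around it. At the saddle point the reacting atoms form a ring of five atoms.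

No structure was relaxed in a solvent: each number there rests on single points at the gas-phase geometries and is set against the gas phase; energies are electronic, at B3LYP-D3(BJ)/def2-SVP, the barrier counted from the complex of the two partners; 0.5 kcal/mol or less counts as about the same. For the closure of this ring the calculation finds a barrier of 14.5 kcal/mol in the gas phase. With the conductor-like model, acetonitrile leaves the barrier unchanged to the tenth of a kcal/mol; toluene leaves it unchanged to the tenth of a kcal/mol: both count as about the same as in the gas phase. With SMD, acetonitrile lowers the barrier by 0.9 kcal/mol; toluene lowers it by 0.5 kcal/mol: the second counts as about the same as in the gas phase. The two continuum models part most for acetonitrile: SMD gives a barrier 0.9 kcal/mol lower than the conductor-like model. Charges are IAO charges. The labelled atoms are C9 with its bromine, N5 and O2 of the one partner, and C3 and C8 of the alkene: C9-C3 and O2-C8 form, C9-N5 drops to a double bond and C3-C8 drops to a single bond. Signs aside, the labelled atoms bear 0.13 e less charge at the transition state than at the reactant end of the path. Of every 100 steps computed alike whose labelled atoms bear over 0.10 e less charge, signs aside, at the transition state, acetonitrile in the conductor-like model lowers the barrier in 31, leaves it about the same in 36 and raises it in 33: this step is one of the 36 with about the same barrier; in SMD acetonitrile lowers this step's barrier.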